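You have an ethyl group on one nitrogen, a methyl group on the other, and a further methyl group on the carbon between them, and all of that can be read off the reaction as drawn: `CC/[N:5]=[C:8](\C)[N:9](C)[C:3](=O)C(C)C>>CC[N:5](/[C:8](C)=[N:9]/C)[C:3](=O)C(C)C`. As drawn, from left to right, this step is a 1,3-shift of an acyl group between the two nitrogens of an amidine.

What do you have on the left? A chain of three atoms, N5, C8 and N9, with a fourth reacting atom, C3, attached at its N9 end. N5 carries the ethyl group and is joined to C8 by a double bond. C8 carries its methyl group and is joined to N9 by a single bond. N9 has three single bonds: to its methyl group, to C8 and to the acyl carbon C3. And C3 itself? It is a carbonyl carbon, bearing a doubly bonded oxygen and an isopropyl group, and both of these stay on it from one side of the reaction to the other.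

Nothing enters and nothing leaves: there is one molecule on each side, and the two are isomers. Which bonds change, then? C3-N9 breaks and C3-N5 forms. N9-C8 rises to a double bond, and C8-N5 drops to a single bond. Two of these four are bonds made or lost; the other two stay between the same pair of atoms and change their order.

What is new in the product? N5 now bears the acyl carbon C3 beside its ethyl group and C8, and N9, with its methyl group, is now the doubly bonded nitrogen.

Barriers from the reactant at its lowest located minimum, in electronic energy, in the gas phase, on geometries optimised at B3LYP-D3(BJ)/def2-SVP. This step's barrier is 27.7 kcal/mol at B3LYP-D3(BJ)/def2-SVP and 28.1 kcal/mol at B3LYP-D3(BJ)/def2-TZVP: it moves by +0.4 kcal/mol. The 49 steps of its class computed alike show +0.2 kcal/mol in the median for that change, eight of ten between -0.4 kcal/mol and +1.0 kcal/mol: this step lies inside that span. Between B3LYP-D3(BJ)/def2-SVP and B3LYP-D3(BJ)/def2-TZVP the class's median move is small, +0.2 kcal/mol: on a next step of this class computed alike it is the allowance that counts: 0.8 kcal/mol around the barrier at B3LYP-D3(BJ)/def2-SVP with the median added, as in eight of ten or more of these steps. On this step itself 27.7 kcal/mol with the median added gives 27.9 kcal/mol, 0.2 kcal/mol from the 28.1 kcal/mol at B3LYP-D3(BJ)/def2-TZVP: within that allowance; with nothing added the two barriers lie 0.4 kcal/mol apart; this step is itself among the 49 steps counted.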